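Which way round does the ring close when `CC(=O)C=[N+]=[N-]` meets `C#CCc1c(F)c(F)c(F)c(F)c1F`, and how high is the barrier each way?

Let us start with what the drawing tells us. In `CC(=O)[CH:5]=[N+:2]=[N-:9]` the acetyl group sits on C5, which also carries one hydrogen. C5 is joined to N2, and N2 is joined to the terminal atom N9. In `Fc1c(F)c(F)c(C[C:1]#[CH:8])c(F)c1F` the triple bond joins C1 and C8. C8 carries a hydrogen, while C1 carries the methylene link to the pentafluorophenyl ring.

Each end of the diazo unit has to find a carbon of the alkyne, and there are two ways to pair them. In the path called substituted carbon at carbon, drawn as `CC(=O)[CH:5]=[N+:2]=[N-:9].Fc1c(F)c(F)c(C[C:1]#[CH:8])c(F)c1F>>CC(=O)[C@@H:5]1[N:2]=[N:9][CH:8]=[C:1]1Cc1c(F)c(F)c(F)c(F)c1F`, C5-C1 forms and N9-C8 forms, and the product is `CC(=O)[C@@H]1N=NC=C1Cc1c(F)c(F)c(F)c(F)c1F`. In the path called substituted carbon at nitrogen, drawn as `CC(=O)[CH:5]=[N+:2]=[N-:9].Fc1c(F)c(F)c(C[C:1]#[CH:8])c(F)c1F>>CC(=O)[C@H:5]1[N:2]=[N:9][C:1](Cc2c(F)c(F)c(F)c(F)c2F)=[CH:8]1`, C5-C8 forms and N9-C1 forms, and the product is `CC(=O)[C@@H:5]1[CH:8]=[C:1](Cc2c(F)c(F)c(F)c(F)c2F)[N:9]=[N:2]1`. Both products hold a ring of five atoms: C5, N2, N9 and the two alkyne carbons. In both drawings C5-N2 drops to a single bond, and C1-C8 goes from a triple bond to a double bond. The same atoms react on both paths, and only the pairing differs.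

Now, what might one guess from the structures alone? The forecaster reasoned that C5 would engage most strongly in its forming bond. It reasoned that N9 would bond more weakly and from further off. The forecaster expected that C5 bonding to C1 would bring the acetyl group close to the pentafluorobenzyl arm. It thought that C5 bonding to the terminal carbon C8 would keep the two substituents on opposite corners of the forming ring. The forecaster expected that the substituted carbon at nitrogen path would have the lower barrier.

Unless something else is named, an energy here is an electronic energy at ωB97M-V/def2-TZVP on geometries from B3LYP-D3(BJ)/def2-SVP in the gas phase and a barrier is counted from the separated molecules. For the two barriers, the blind forecast that the substituted carbon at nitrogen path would have the lower barrier does not hold: the barrier in electronic energy above the separated molecules at ωB97M-V/def2-TZVP//B3LYP-D3(BJ)/def2-SVP in the gas phase on the substituted carbon at carbon path, 18.0 kcal/mol, and that on the substituted carbon at nitrogen path, 17.1 kcal/mol, are about the same. Set side by side, the barrier in electronic energy above the separated molecules at ωB97M-V/def2-TZVP//B3LYP-D3(BJ)/def2-SVP in the gas phase of the substituted carbon at nitrogen path and that of the substituted carbon at carbon path lie 0.9 kcal/mol apart, which counts as about the same. The substituted carbon at nitrogen path and the substituted carbon at carbon path lie too close to name a winner.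

What do the two transition states look like? In both, the reacting atoms form a ring of five atoms, and both are s-trans, with the oxygen of the carbonyl group on the side of its bond to C5 away from the double bond C5-N2. The bonds and atoms come next, and the bond orders are of Wiberg's kind, in the IAO basis and the charges are IAO charges, at B3LYP-D3(BJ)/def2-SVP. The transition state is early in both paths. Turning to the forming bonds, the mean share of their change in bond order that the two forming bonds have made at the transition state of the substituted carbon at carbon path, 30%, and that at the transition state of the substituted carbon at nitrogen path, 28%, are about the same. How evenly do the two share the work? Here the synchronicity at the transition state of the substituted carbon at carbon path, 0.99, is larger than that at the transition state of the substituted carbon at nitrogen path, 0.88. C5-C1 and N9-C8 are about equally far along at the transition state of the substituted carbon at carbon path.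

The charges are worth a look, atom by atom. At the diazo carbon, the charge on C5 at the transition state of the substituted carbon at nitrogen path, -0.16 e, is more positive than that at the transition state of the substituted carbon at carbon path, -0.19 e. At the terminal nitrogen, the charge on N9 at the transition state of the substituted carbon at carbon path, -0.05 e, is more positive than that at the transition state of the substituted carbon at nitrogen path, -0.09 e. On the alkyne side, one transition state has C1 with a charge of -0.06 e at the transition state of the substituted carbon at carbon path beside C8 with a charge of -0.23 e. The other has C1 with a charge of -0.06 e at the transition state of the substituted carbon at nitrogen path beside C8 with a charge of -0.22 e.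

Now the two ring products. The reaction energy in electronic energy between the separate, relaxed molecules of the two sides at ωB97M-V/def2-TZVP//B3LYP-D3(BJ)/def2-SVP in the gas phase on the substituted carbon at carbon path, -50.9 kcal/mol, and that on the substituted carbon at nitrogen path, -50.9 kcal/mol, are about the same.

For comparison, the barrier in electronic energy above the separated molecules at B3LYP-D3(BJ)/def2-SVP in the gas phase on the substituted carbon at carbon path, 12.3 kcal/mol, and that on the substituted carbon at nitrogen path, 12.5 kcal/mol, are about the same.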